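`C/[CH:3]=[CH:4]/[CH2:6][O:9]/[CH:8]=[CH:2]\c1cccc(F)c1`

Look at the ring of six atoms in which the bonds change at the saddle point: C2, C8, O9, C6, C4 and C3, lying in a boat. Which molecule does that ring come from? Here is the step as drawn: `C/[CH:3]=[CH:4]/[CH2:6][O:9]/[CH:8]=[CH:2]\c1cccc(F)c1>>C[C@H:3]([CH:4]=[CH2:6])[C@H:2](c1cccc(F)c1)[CH:8]=[O:9]`.

Read the reactant along its chain. O9 joins C6 to C8, C8 is double-bonded to C2, and C2 carries the fluorophenyl ring. On the other side of the oxygen, C6 is joined to C4, C4 is double-bonded to C3, and C3 carries the methyl group. Now compare the product. C2-C3 forms and O9-C6 breaks. C8-O9 rises to a double bond, and C6-C4 rises to a double bond. C2-C8 drops to a single bond, and C4-C3 drops to a single bond. The step drawn here, read from left to right, is a Claisen-type [3,3]-sigmatropic rearrangement of an allyl vinyl or allyl aryl ether, sulfide or amine.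

What does it cost to reach that saddle point, and how much does the number depend on the level you ask? And where does the product lie against the reactant? The saddle point and the minima on both sides were optimised at B3LYP-D3(BJ)/def2-SVP, and each other level you meet here is a single point on those structures. Here the level is B3LYP-D3(BJ)/def2-SVP in the gas phase, energies are told in electronic energy and a barrier is measured from the reactant at its lowest located minimum, save where something else is named.

What does each level do to the barrier? Take the shifts before any barrier, one functional after another. Set against B3LYP-D3(BJ)/def2-SVP, B3LYP/6-31G(d)//B3LYP-D3(BJ)/def2-SVP raises the barrier, counted from the reactant at its lowest located minimum, by 5.0 kcal/mol; both barriers are in electronic energy in the gas phase. Next, set against B3LYP-D3(BJ)/def2-SVP, M06-2X/6-311+G(d,p)//B3LYP-D3(BJ)/def2-SVP raises the barrier, counted from the reactant at its lowest located minimum, by 7.6 kcal/mol; both barriers are in electronic energy in the gas phase. Then, set against B3LYP-D3(BJ)/def2-SVP, ωB97M-V/def2-TZVP//B3LYP-D3(BJ)/def2-SVP raises the barrier, counted from the reactant at its lowest located minimum, by 7.7 kcal/mol; both barriers are in electronic energy in the gas phase. Now another functional: set against B3LYP-D3(BJ)/def2-SVP, ωB97X-D/6-311+G(d,p)//B3LYP-D3(BJ)/def2-SVP raises the barrier, counted from the reactant at its lowest located minimum, by 5.4 kcal/mol; both barriers are in electronic energy in the gas phase. Keep that functional and take another basis set: set against B3LYP-D3(BJ)/def2-SVP, ωB97X-D/def2-SVP//B3LYP-D3(BJ)/def2-SVP raises the barrier, counted from the reactant at its lowest located minimum, by 7.7 kcal/mol; both barriers are in electronic energy in the gas phase.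

And the barriers themselves? Here they come in that same order, with the geometry's own level in front. One set of structures, the saddle point and the minima on both sides as optimised at B3LYP-D3(BJ)/def2-SVP, gives a barrier in electronic energy above the reactant at its lowest located minimum in the gas phase of 26.5 kcal/mol at B3LYP-D3(BJ)/def2-SVP, 31.5 kcal/mol at B3LYP/6-31G(d), 34.1 kcal/mol at M06-2X/6-311+G(d,p), 34.2 kcal/mol at ωB97M-V/def2-TZVP, 31.9 kcal/mol at ωB97X-D/6-311+G(d,p) and 34.2 kcal/mol at ωB97X-D/def2-SVP.

Now turn to the other end of the path. Where does the product lie? Keep the same order of levels, and begin again with the geometry's own. The calculation assigns the step a reaction energy of -10.2 kcal/mol at B3LYP-D3(BJ)/def2-SVP in the gas phase, in electronic energy, between the reactant and the product, each at its lowest located minimum. Next stands a reaction energy of -6.2 kcal/mol at B3LYP/6-31G(d)//B3LYP-D3(BJ)/def2-SVP in the gas phase, in electronic energy, between the reactant and the product, each at its lowest located minimum. Then comes a reaction energy of -12.9 kcal/mol at M06-2X/6-311+G(d,p)//B3LYP-D3(BJ)/def2-SVP in the gas phase, in electronic energy, between the reactant and the product, each at its lowest located minimum. After it you meet a reaction energy of -13.6 kcal/mol at ωB97M-V/def2-TZVP//B3LYP-D3(BJ)/def2-SVP in the gas phase, in electronic energy, between the reactant and the product, each at its lowest located minimum. The step also carries a reaction energy of -14.8 kcal/mol at ωB97X-D/6-311+G(d,p)//B3LYP-D3(BJ)/def2-SVP in the gas phase, in electronic energy, between the reactant and the product, each at its lowest located minimum. And the last of the six is a reaction energy of -13.6 kcal/mol at ωB97X-D/def2-SVP//B3LYP-D3(BJ)/def2-SVP in the gas phase, in electronic energy, between the reactant and the product, each at its lowest located minimum.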